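`CC[c:2]1o[cH:8][cH:6][cH:5]1.FC(F)[CH:4]=[O:1]`

The ring of reacting atoms at the saddle point has six members, C2, C5, C6 and C8 from one molecule and C4 and O1 from the other, in `CC[c:2]1o[cH:8][cH:6][cH:5]1.FC(F)[CH:4]=[O:1]>>CC[C@:2]12O[C@H:8]([CH:6]=[CH:5]1)[C@H:4](C(F)F)[O:1]2`. As drawn, from left to right, this step is a hetero-Diels-Alder reaction of a diene with a heterodienophile.

In the first molecule an ethyl group stands on C2, and the ring oxygen joins C2 to C8. In the second, C4 carries a difluoromethyl group and a double bond to O1. Two bonds form, C8-C4 and C2-O1. C6-C5 rises to a double bond. C8-C6 drops to a single bond, C5-C2 drops to a single bond and C4-O1 drops to a single bond. The ethyl group stays on C2, which ends up bonded to two oxygens. The transition state is endo, with difluoromethyl as the reference group.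

The saddle point and the minima on both sides were optimised at B3LYP-D3(BJ)/def2-SVP in gas phase, and every other level named here is a single point on those structures. How high is the barrier at the level of the geometry? What does each other level do to it? And what energy separates the two sides of the step? Energies are given in electronic energy at B3LYP-D3(BJ)/def2-SVP in the gas phase and a barrier is counted from the separated molecules, unless something else is named.

The shifts come first. The opening comparison exchanges the basis set alone: with B3LYP-D3(BJ)/def2-SVP as the reference, B3LYP-D3(BJ)/6-31G(d)//B3LYP-D3(BJ)/def2-SVP gives a barrier, counted from the separated molecules, that is 1.4 kcal/mol lower, in electronic energy in the gas phase. The next level differs from the reference in both parts of its name. With B3LYP-D3(BJ)/def2-SVP as the reference, M06-2X/6-31G(d)//B3LYP-D3(BJ)/def2-SVP moves the barrier, counted from the separated molecules, by no more than 0.8 kcal/mol, in electronic energy in the gas phase: the two values count as about the same. A further level keeps the first part of that name and exchanges the second. With B3LYP-D3(BJ)/def2-SVP as the reference, M06-2X/def2-TZVP//B3LYP-D3(BJ)/def2-SVP gives a barrier, counted from the separated molecules, that is 3.0 kcal/mol higher, in electronic energy in the gas phase. The last keeps the second part and exchanges the first. With B3LYP-D3(BJ)/def2-SVP as the reference, ωB97M-V/def2-TZVP//B3LYP-D3(BJ)/def2-SVP gives a barrier, counted from the separated molecules, that is 1.9 kcal/mol higher, in electronic energy in the gas phase.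

Now the barriers themselves, starting from the reference: keeping the structures of the saddle point and of the minima on both sides as B3LYP-D3(BJ)/def2-SVP gave them, the barrier in electronic energy above the separated molecules in the gas phase is 11.9 kcal/mol at B3LYP-D3(BJ)/def2-SVP, 10.5 kcal/mol at B3LYP-D3(BJ)/6-31G(d), 11.1 kcal/mol at M06-2X/6-31G(d), 14.9 kcal/mol at M06-2X/def2-TZVP and 13.8 kcal/mol at ωB97M-V/def2-TZVP.

The two sides of the step remain. The computed step has a reaction energy that comes to -3.4 kcal/mol in electronic energy between the separate, relaxed molecules of the two sides at B3LYP-D3(BJ)/def2-SVP in the gas phase. Next comes a reaction energy that comes to -4.8 kcal/mol in electronic energy between the separate, relaxed molecules of the two sides at B3LYP-D3(BJ)/6-31G(d)//B3LYP-D3(BJ)/def2-SVP in the gas phase. Then stands a reaction energy that comes to -10.9 kcal/mol in electronic energy between the separate, relaxed molecules of the two sides at M06-2X/6-31G(d)//B3LYP-D3(BJ)/def2-SVP in the gas phase. The fourth entry is a reaction energy that comes to -5.6 kcal/mol in electronic energy between the separate, relaxed molecules of the two sides at M06-2X/def2-TZVP//B3LYP-D3(BJ)/def2-SVP in the gas phase. The sequence ends with a reaction energy that comes to -7.1 kcal/mol in electronic energy between the separate, relaxed molecules of the two sides at ωB97M-V/def2-TZVP//B3LYP-D3(BJ)/def2-SVP in the gas phase.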